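On the azide side of `N#CC[N:3]=[N+:7]=[N-:8].C[CH:1]=[CH2:6]>>C[C@@H:1]1[N:3](CC#N)[N:7]=[N:8][CH2:6]1`, the end nitrogen N3 carries a methylene group that bears a cyano group, and on the alkene side C1 carries a methyl group while C6 is a bare methylene end. The step drawn here, read from left to right, is a 1,3-dipolar cycloaddition of an azide to an alkene.

The azide is a chain of three nitrogens: N3 holds the carbon substituent, N7 in the middle is drawn with a formal plus charge, and N8 at the free end is drawn with a formal minus charge. The partner is propene, whose double bond runs between C1 and C6. C1 has one hydrogen and the methyl group; C6 has two hydrogens. The cyano group stands one carbon away from N3, and its triple bond is drawn the same on both sides of the arrow.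

Two new bonds are needed. N3-C1 forms, joining the substituted nitrogen of the azide to the substituted carbon of the alkene. N8-C6 forms, joining the free end of the azide to the methylene end of the alkene. N3-N7 drops to a single bond, and C1-C6 drops to a single bond. Between N7 and N8 a double bond is drawn on both sides of the arrow, and the formal charges on these two atoms are gone from the drawn product.

The product has a new ring of five atoms. N3 now bears C1, N7 and the methylene group with its cyano group. N8 now bears C6. C1 now bears the methyl group, one hydrogen, N3 and C6, and is drawn as a stereocentre of one definite configuration.

Gas phase, electronic energies, barriers from the separated molecules; the geometries come from B3LYP-D3(BJ)/def2-SVP. From M06-2X/def2-TZVP to ωB97M-V/def2-TZVP this step's barrier goes from 20.2 kcal/mol to 18.1 kcal/mol: by -2.1 kcal/mol. Its class, 443 steps computed alike, has a median of -2.4 kcal/mol for that change, with eight of ten from -2.7 kcal/mol to -1.9 kcal/mol: this step lies inside that span. In eight of ten or more of these steps the class's median, added to the barrier at M06-2X/def2-TZVP, gave the barrier at ωB97M-V/def2-TZVP to within 0.5 kcal/mol: on a next step of the class computed alike allow for that much. For this step the sum is 17.8 kcal/mol and the barrier at ωB97M-V/def2-TZVP 18.1 kcal/mol: 0.3 kcal/mol apart, within the allowance.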